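Here is my problem. Take the reaction `O[CH:5]=[CH2:3].[H]/N=C\[CH:8]=O>>[H]/N=C\[C:8](=O)[CH2:3][CH2:5]O`. How high is its barrier, and where does the transition state lie between the two sides? Barriers are counted from the separate reactants, each as the data set optimised it on its own; unless something else is named they are given in electronic energy, in the gas phase, at B3LYP-D3/TZVP. The energies are the RGD1 data set's own, at B3LYP-D3/TZVP; the set assigned the saddle point to this reaction with a trained classifier and reports no path followed from it at a DFT level; bond orders and charges are ours, at B3LYP-D3(BJ)/def2-SVP on the data set's geometries.

I read the structures before anything else. One reactant is `[CH2:3]=[CH:5]O`, a vinyl alcohol whose methylene carbon is C3 and whose hydroxyl-bearing carbon is C5. The other reactant is `[H]/N=C\[CH:8]=O`, an aldehyde whose carbonyl carbon C8 carries H8 and sits next to an imine group. The product is a single molecule, `[H]/N=C\C(=O)CCO`.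

Which bonds change? I compare the two sides atom by atom. In the product C8 is bonded to C3, so C3-C8 forms. The former H8 sits on C5 in the product, so C5-H8 forms. The aldehyde bond C8-H8 breaks. C5-C3 is drawn double in the reactant and single in the product, so it drops to a single bond. The carbonyl oxygen, the imine group and the hydroxyl group are drawn alike on both sides. I leave them alone.

What kind of transition state is this? The reacting atoms are C8, H8, C5 and C3. They close a ring of four atoms. I commit to that picture.

Now I ask how the ring looks at the saddle point. I need a yardstick for bonds: charges are IAO charges and bond orders are Wiberg bond orders in the IAO basis, at B3LYP-D3(BJ)/def2-SVP on the data set's geometries. The calculation gives lengths of 1.74 Å for C5-H8 and 1.67 Å for C3-C8 and 1.26 Å for C8-H8 at the transition state.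

Which of the two new bonds has come further? The calculation gives this: the bond order of C5-H8 at the transition state, 0.22, is smaller than that of C3-C8, 0.73. In shares of change, C3-C8 has made 75% of its change in bond order at the transition state, and C5-H8 has made 23% of its change in bond order. And the breaking bond? There C8-H8 has made 33% of its change in bond order. What is left of the former double bond? The calculation gives a bond order of 1.11 for C5-C3.

How evenly do the bonds share the change? The calculation gives a synchronicity of 0.64 at the transition state. Where does the saddle point stand overall? Here on average the three forming and breaking bonds stand at 44% of their change in bond order at the transition state, and the saddle point is central.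

Now the height. For the forward direction the calculation gives a barrier of 41.8 kcal/mol in electronic energy at B3LYP-D3/TZVP in the gas phase (above the separate reactants, each as the data set optimised it on its own). What separates the two sides in energy? The calculation gives a reaction energy of -28.2 kcal/mol in electronic energy at B3LYP-D3/TZVP in the gas phase (between the molecules of the two sides, each as the data set optimised it on its own). And the way back? For that the calculation gives a reverse barrier of 70.0 kcal/mol in electronic energy at B3LYP-D3/TZVP in the gas phase (above the product as the data set optimised it on its own).

The answer: a barrier of 41.8 kcal/mol in electronic energy at B3LYP-D3/TZVP in the gas phase (above the separate reactants, each as the data set optimised it on its own); a central transition state.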